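Here on the board we have `CC1(C)C[C:6](C)(O)[C:2]1(O)[OH:12]>>CC(C)(C[CH:6](C)O)[C:2](O)=[O:12]` as the first reaction and `N[C:3]([C:1](=[O:4])[NH:10]N)=[CH2:7]>>N[C:3](=[C:1]=[O:4])[CH2:7][NH:10]N` as the second reaction.

Which of the two has the higher barrier, the ring opening of the cyclobutane triol to an open-chain hydroxy acid or the shift of the hydrazine nitrogen from the carbonyl carbon of the hydrazide to its methylene end, and is the answer the same in electronic energy and in free energy?

We begin with the cyclobutane, the left side of the first reaction. Its ring is made of four carbon atoms, and we walk round it. One ring carbon carries two methyl groups. Next to it stands a methylene carbon. Then comes C6, with a methyl group and a hydroxyl group. The ring closes at C2, which carries two hydroxyl groups and is bonded to C6 and to the carbon with the two methyl groups. The oxygen of one of these hydroxyl groups is O12, and its hydrogen is H12. The molecule has three hydroxyl groups on two neighbouring ring carbons, and its other hydrogens sit on the methyl groups and the methylene carbon.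

Now we read across the arrow. O12-H12 breaks and C6-H12 forms, carrying H12 from oxygen to carbon. C6-C2 breaks too, and with it the ring is gone. C2-O12 rises to a double bond. The atoms C6, C2, O12 and H12 form a ring of four atoms at the transition state.

What stands at the end is an open chain. C2 has become the carbon of a carboxylic acid, with O12 as its carbonyl oxygen and the other hydroxyl group still in place, and it hangs on the carbon with the two methyl groups. C6 has become a secondary alcohol carbon, holding its methyl group, its hydroxyl group and now the former H12. The methylene carbon links the two ends.

Turn to the second reaction. The hydrazide on its left side has no ring. C1 is a carbonyl carbon, double-bonded to O4 and single-bonded to N10 and to C3. N10 carries one hydrogen and an amino group. C3 carries an amino group of its own and a double bond to C7, a methylene end. Every hydrogen here sits on nitrogen or on C7.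

Across the arrow, N10-C1 breaks and N10-C7 forms, carrying N10 and its amino group from C1 to C7. C3-C7 drops to a single bond and C1-C3 rises to a double bond. Four of the five named atoms form a ring at the transition state, and outside that ring lies C1-O4, which is drawn as a double bond on both sides and changes only in its computed order. At the end C1 is the carbon of a ketene, bonded to C3 and to O4 by double bonds, and C3 still carries its amino group. C7 now stands between C3 and N10 as a methylene carbon, with the hydrazine unit hanging on it.

Set side by side, the two drawings share a shape of events: in each an atom or group leaves one site and arrives at another, and in each a carbon bonded to oxygen sits at the centre of the change. They part in many ways. The cyclobutane opens a ring, and the hydrazide has none at either end. One ends with a carboxylic acid, the other with a ketene. In the cyclobutane the travelling atom is a hydrogen, and in the hydrazide it is a nitrogen with an amino group on it.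

Looking across the two arrows, we note that one or more of the bonds that form or break in the first reaction end at a hydrogen atom, in the second reaction none does; both start from one molecule and end as one; the two are paired because their electronic barriers lie within 5.0 kcal/mol, their heavy atoms within three, they share no molecule and are not of one class.

The level is ωB97M-V/def2-TZVP on geometries from B3LYP-D3(BJ)/def2-SVP in the gas phase throughout; each barrier is counted from the minimum at the reactant end of the path. Temperature 298.15 K; zero-point and thermal terms from a frequency calculation at B3LYP-D3(BJ)/def2-SVP.

For the first reaction, in kcal/mol: 65.3 in electronic energy, 62.0 with zero-point energy, 61.7 as an enthalpy, 62.3 as a free energy (harmonic, 1 atm), 62.3 as a free energy (low modes after Grimme, 1 M).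

The second reaction's barrier in kcal/mol: electronic energy 67.0; with zero-point energy 65.8; enthalpy 65.5; free energy (harmonic, 1 atm) 66.2; free energy (low modes after Grimme, 1 M) 66.1.

Moving the standard state from 1 atm to 1 M leaves both free-energy barriers as they are: in each reaction one species goes in and one saddle point comes out. What is left of the last step once the standard state is set aside, 0.0 in the first reaction and -0.1 kcal/mol in the second, is the low modes' treatment after Grimme.

The second reaction's barrier is the higher in both: by 1.7 kcal/mol in electronic energy and by 3.8 kcal/mol in free energy (low modes after Grimme, 1 M), a gap wider by 2.1 kcal/mol. Zero-point energy gives -2.1, the step to enthalpy 0.0, the step to free energy -0.1 and the last step +0.1 kcal/mol to the first reaction's barrier less the second's; a plus raises the first reaction's barrier against the second's. Of the four steps zero-point energy moves the gap most; that step leads in 74 of every 100 pairs of this kind (a hydrogen at the changing bonds in one reaction alone; both from one molecule to one) chosen as this one is, computed alike, in which one step leads at all. Adding zero-point energy moves the first reaction's barrier by -3.3 and the second reaction's by -1.2 kcal/mol: the first reaction's step is the lower.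

O12-H12 sits in a hydroxyl group on C2, the ring carbon that becomes the carbon of the acid.

Counted off the drawings, the first reaction has fourteen bonds to hydrogen at its start and the second seven. Above 2,500 cm-1 the first reaction has fourteen modes in the reactant and thirteen at the saddle point, the second seven and seven; in both the first count equals the number of bonds to hydrogen atoms; O12-H12, the one bond to hydrogen that breaks in the first reaction, stands beside one such mode that is missing at its saddle point; the second reaction has no bond to hydrogen that breaks and keeps every such mode. The first reaction's zero-point step has -5.6 from the modes above 2,500 cm-1 and +2.3 kcal/mol from all other modes together, the second's -0.9 and -0.3 kcal/mol: the part of the modes above 2,500 cm-1 is the lower in the first reaction. In this pair, as in 79 of 100 of its kind, the lower zero-point step is that of the reaction with a hydrogen among the atoms whose bonds form or break; here every pair of the kind is counted, whichever step leads, and only the two zero-point steps are compared. The modes above 2,500 cm-1 are the stretches of the bonds to hydrogen; in the first reaction the hydrogen whose bond breaks has no such stretch at the saddle point, and that stretch's zero-point energy comes off the barrier; all other modes together close again 2.6 kcal/mol of the gap of 4.7 kcal/mol that the modes above 2,500 cm-1 put between the two zero-point steps.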